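Two bonds have to be made in `C/[CH:9]=[CH:6]\[CH:7]=[O:5].CO[C:2](C)=[CH2:8]>>CO[C@:2]1(C)[O:5][CH:7]=[CH:6][C@H:9](C)[CH2:8]1`: C9-C8 forms, and O5-C2 forms. Each of C9-C6, C7-O5 and C8-C2 drops to a single bond, and C6-C7 rises to a double bond. The step drawn here, read from left to right, is a hetero-Diels-Alder reaction of a heterodiene with an alkene.

Which ring do the new bonds close? O5, C7, C6, C9, C8 and C2 make up the ring of the product `CO[C@@:2]1(C)[CH2:8][C@@H:9](C)[CH:6]=[CH:7][O:5]1`, a ring of six atoms as drawn. C2 carries the methoxy group and a methyl group, and C9 carries a methyl group.

Where does the geometry of the step come from? The saddle point was located at B3LYP-D3(BJ)/def2-SVP, in the gas phase. There the reacting atoms form a ring of six atoms, and the transition state is endo. The saddle point and the minima on both sides were optimised at that level, and each other level is a single point on those geometries.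

What remains open concerns the energies. What does leaving the level of the optimisation do to the barrier? How high is the barrier at each level? What reaction energy goes with each?

As for the energies, here the level is B3LYP-D3(BJ)/def2-SVP in the gas phase, energies are told in electronic energy and a barrier is measured from the separated molecules, save where something else is named.

Start with the level that keeps the basis set of the optimisation. Set against B3LYP-D3(BJ)/def2-SVP, B3LYP/def2-SVP//B3LYP-D3(BJ)/def2-SVP raises the barrier, counted from the separated molecules, by 8.9 kcal/mol; both barriers are in electronic energy in the gas phase. The second level changes both the functional and the basis set. Set against B3LYP-D3(BJ)/def2-SVP, ωB97M-V/def2-TZVP//B3LYP-D3(BJ)/def2-SVP raises the barrier, counted from the separated molecules, by 6.4 kcal/mol; both barriers are in electronic energy in the gas phase.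

With the shifts told, how high does the barrier stand at each level? One set of structures, the saddle point and the minima on both sides as optimised at B3LYP-D3(BJ)/def2-SVP, gives a barrier in electronic energy above the separated molecules in the gas phase of 14.6 kcal/mol at B3LYP-D3(BJ)/def2-SVP, 23.5 kcal/mol at B3LYP/def2-SVP and 21.0 kcal/mol at ωB97M-V/def2-TZVP.

Now the two ends of the path, the product set against the separated reactants. The calculation assigns the step a reaction energy of -31.5 kcal/mol between the separate, relaxed molecules of the two sides, in electronic energy at B3LYP-D3(BJ)/def2-SVP in the gas phase. Its companion on the same basis set is a reaction energy of -23.7 kcal/mol between the separate, relaxed molecules of the two sides, in electronic energy at B3LYP/def2-SVP//B3LYP-D3(BJ)/def2-SVP in the gas phase. The remaining level yields a reaction energy of -33.0 kcal/mol between the separate, relaxed molecules of the two sides, in electronic energy at ωB97M-V/def2-TZVP//B3LYP-D3(BJ)/def2-SVP in the gas phase. Endo and exo go by the alkene's methyl group here, and not by its ether group.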